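`[Pd+:5]<-1<-2([c:6]3c4-c(ccccc4)c(c3)-c3ccncc3)(<-[CH2:2]=[CH2:1]2)<-[P:3](CC[P:4]1(C(C)C)C(C)C)(C(C)C)C(C)C`

Next to the palladium sit C6 of an azulenyl group, an ethene through C1 and C2, and the phosphorus atoms P3 and P4. The five-membered ring of the azulene holds C6 and, two atoms along, a pyridyl group, while its seven-membered ring carries hydrogens alone. The step, from the ethene azulenyl palladium complex to its insertion product, reads: `[Pd+:5]<-1<-2([c:6]3c4-c(ccccc4)c(c3)-c3ccncc3)(<-[CH2:2]=[CH2:1]2)<-[P:3](CC[P:4]1(C(C)C)C(C)C)(C(C)C)C(C)C>>[Pd+:5]<-1<-2<-3(<-[P:3](CC[P:4]3(C(C)C)C(C)C)(C(C)C)C(C)C)[CH2:2][CH2:1][c:6]13[cH]2c(-c1ccncc1)c1cccccc-13`. The step is an insertion of an alkene into a bond between cationic palladium and an aryl carbon. In the starting complex Pd5 holds bis(diisopropylphosphino)ethane. A neural network potential named OrbMol v2 supplied energies and coordinates. In the drawing C6-C1 forms while Pd5-C1 breaks and Pd5-C6 loosens. On Pd5, C6 lies opposite P3 at the start and C2 opposite P4 at the end, and no rearranged form was examined. At the start the alkene already lies in the plane of the other ligands, and the cost of turning it from an upright form is not counted. At the end the ring that moved is held side-on by Pd5, through C6 and a neighbouring carbon, drawn as two arrows. Only this one step of the cycle was calculated. The whole is a cation with one charge, computed without a counterion.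

The forecaster was given the structures, the type of step, the method and a remark on the start, and no number. The forecaster read the start as a firmly chelated square-planar cation with the alkene already beside C6, ready to migrate directly. The positive charge, it reasoned, made the alkene a good acceptor, while the phosphorus opposite C6 weakened Pd5-C6. It took the electron-rich five-membered ring for the decisive feature: the pi cloud at C6 could lean toward C1 while still touching the metal, so that the migration resembled attack by a nucleophilic ring carbon and ought to cost less than for a simple phenyl. The isopropyl groups, crowding the start, seemed a slight help, and the remote pyridyl a slight cost through its pull on electrons. The forecaster judged that trading a carbon-carbon pi bond for a sigma bond was strongly favourable, yet reasoned that the product lost the alkene's donation and had to fill the vacant site with a weak side-on hold from C6 and a neighbouring ring carbon, which recovered part of the cost. The saddle point it placed early to central, and with the ring still attached through its pi face it allowed Pd5-C6 only a limited stretch.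

The forming bond comes first. C6-C1 is 2.67 Å in the first minimum, 2.08 Å in the transition state and 1.52 Å in the second minimum. The guess for C6-C1 at the transition state, 2.02 Å, came out 0.06 Å too short. The bonds at the metal come next. In the first minimum Pd5-C6 is 2.06 Å, at the saddle point 2.09 Å. For Pd5-C6 at the saddle point the forecast stood at 2.13 Å, 0.04 Å too long. At the saddle point Pd5-C1 measures 2.42 Å; it is 2.32 Å in the first minimum and 2.65 Å in the second minimum. Pd5-C2 runs from 2.15 Å in the transition structure to 2.06 Å in the second minimum. C2-C1 stands at 1.41 Å in the transition structure, against 1.36 Å in the first minimum and 1.52 Å in the second minimum. The angle C6-Pd5-C2 runs from 109° in the first minimum to 89° at the saddle. The phosphorus bonds follow. Pd5-P3 is 2.36 Å in the first minimum, 2.30 Å at the saddle point and 2.24 Å in the second minimum. At the transition state Pd5-P4 is 2.30 Å; it is 2.29 Å in the first minimum and 2.38 Å in the second minimum. OrbMol v2 was fitted to ωB97M-V/def2-TZVPD; a small network taught at that level on like steps corrected its electronic energies. The energy profile of the step comes next. Numbers mean gas-phase electronic energy, measured from the first minimum. The step crosses an activation barrier of 8.1 kcal/mol. One initial conformer lies behind the barrier. For the barrier the guess stood at 13.0 kcal/mol, 4.9 kcal/mol too high. The second minimum sits 18.9 kcal/mol below the first. The end state faces an activation barrier of 27.0 kcal/mol for the way back. The guess for the end minus the start, -15.0 kcal/mol, came out 3.9 kcal/mol too high.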